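In `C[C:6](=[O:7])[O:1][CH2:5][CH2:3]C#N>>C[C:6]([OH:7])=[O:1].N#C[CH:3]=[CH2:5]`, a cyano group sits on C3, next to the methylene carbon C5, and C5 carries the ester oxygen O1; C3 also bears H3, and the carbonyl carbon C6 carries a methyl group and the carbonyl oxygen O7. The step drawn here, read from left to right, is an ester pyrolysis (syn elimination of an acid from a carboxylic or carbonic ester). On the left stands one molecule, the ester `C[C:6](=[O:7])[O:1][CH2:5][CH2:3]C#N`, in which O1 links C5 to C6. On the right stand two: the carboxylic acid `C[C:6](=[O:1])[OH:7]` and the nitrile `[CH2:5]=[CH:3]C#N`, an alkene with the cyano group on one carbon of its double bond. H3 passes from C3 to O7: H3-C3 breaks and H3-O7 forms. C5-O1 breaks, and C3-C5 rises to a double bond. O1-C6 rises to a double bond, and C6-O7 drops to a single bond. At the transition state the reacting atoms form a ring of six atoms. Only the level of the energy changes: the geometries are those of B3LYP-D3(BJ)/def2-SVP; all energies are electronic energies in the gas phase; by reaction energy is meant the difference between the separate, relaxed molecules of the two sides. The reaction energy of this step is 19.3 kcal/mol at B3LYP-D3(BJ)/def2-SVP, 14.5 kcal/mol at B3LYP-D3(BJ)/def2-TZVP, a shift of -4.8 kcal/mol. In this class, with 220 steps counted, the shift has a median of -5.3 kcal/mol, eight of ten from -6.3 kcal/mol to -4.7 kcal/mol; not among those counted, this step lies inside that span. For a further step of this class, the estimate of the reaction energy at B3LYP-D3(BJ)/def2-TZVP is the value at B3LYP-D3(BJ)/def2-SVP less 5.3 kcal/mol, allowing 1.0 kcal/mol, as far as that span reaches from the median; the margin tells how well the one level can stand in for the other in this class, not how accurate either is. Applied to this step, the rule turns 19.3 kcal/mol into 14.0 kcal/mol (less 5.3 kcal/mol); the value computed at B3LYP-D3(BJ)/def2-TZVP is 14.5 kcal/mol; 0.5 kcal/mol apart, inside the margin.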